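What does the transition state of this step look like, and how high is its barrier?

Start with what the forecaster could see: the structures and the bonds that change, along with the level and the medium. It could see no number from the calculation. The step, as drawn, is `CC(=O)Nc1c[c:7]([O:3][CH2:9][CH:4]=[CH2:8])[cH:1][cH:11][cH:6]1>>CC(=O)NC1=C[C:7](=[O:3])[C@H:1]([CH2:8][CH:4]=[CH2:9])[CH:11]=[CH:6]1`. As drawn, from left to right, this step is a Claisen-type [3,3]-sigmatropic rearrangement of an allyl vinyl or allyl aryl ether, sulfide or amine.

Now read the drawing. O3 sits on the ring carbon C7 and carries the allyl chain through C9, C4 is the middle carbon of that chain, and C8 is its terminal carbon. C1 is the ring carbon joined to C7, and the acetamido group stands para to C1. C1-C8 forms and O3-C9 breaks, so the chain arrives on C1 by its other end; C7-O3 and C4-C9 rise to double bonds, C4-C8 drops to a single bond, and the ring's aromatic bonds become localised single and double bonds.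

The forecaster reasoned that the ring would lose stabilisation on the way up, and that the barrier should be high for a pericyclic step. The forecaster thought the nitrogen of the acetamido group would push electron density toward C1 and the incipient carbonyl, which should ease the barrier a little. The forecaster judged that a boat arrangement would cost more than a chair through eclipsing and poorer overlap. The forecaster expected both partial bonds to be long at the saddle point, with C1-C8 slightly longer than O3-C9. The forecaster assumed that the boat would loosen the forming bond further. The forecaster reasoned that the ring's loss would be only partly paid at the saddle point and that the carbonyl would be incomplete there; it concluded that the transition state would be central between reactant and product.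

Now for the calculation. What follows is enthalpy at ωB97M-V/def2-TZVP on geometries from B3LYP-D3(BJ)/def2-SVP in the gas phase, with each barrier counted from the minimum at the reactant end of the path, wherever nothing else is named. The transition state computed for this step is a boat. On the climb itself, level after level on the same structures (the saddle point and the minima on both sides, from B3LYP-D3(BJ)/def2-SVP), the barrier in enthalpy above the minimum at the reactant end of the path in the gas phase reads 34.5 kcal/mol at B3LYP-D3(BJ)/def2-SVP, 36.5 kcal/mol at B3LYP/6-31G(d), 36.4 kcal/mol at PBE0-D3(BJ)/def2-TZVP, 41.2 kcal/mol at ωB97X-D/def2-TZVP and 41.6 kcal/mol at ωB97M-V/def2-TZVP. The blind forecast of 36.0 kcal/mol for the barrier in enthalpy above the minimum at the reactant end of the path at ωB97M-V/def2-TZVP//B3LYP-D3(BJ)/def2-SVP in the gas phase lies 5.6 kcal/mol under the calculated value. Set beside that climb stands a reaction energy that comes to 7.5 kcal/mol in enthalpy between the minima at the two ends of the path at ωB97M-V/def2-TZVP//B3LYP-D3(BJ)/def2-SVP in the gas phase.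

Turn to the geometry, beginning with the forming bond: the path closes with C1-C8 measuring 1.56 Å at the product end of the path, and the optimised saddle point has C1-C8 measuring 2.28 Å at the transition state. The forecast of 2.28 Å for C1-C8 is exactly the calculated value and counts as a hit. As for the breaking bond, the path opens with O3-C9 measuring 1.42 Å at the reactant end of the path, and the saddle point has O3-C9 measuring 2.17 Å at the transition state. The forecast of 2.18 Å for O3-C9 is 0.01 Å longer than the calculated value and counts as a hit.

That leaves the look of the saddle point as a whole. Charges are IAO charges and bond orders are Wiberg bond orders in the IAO basis, at B3LYP-D3(BJ)/def2-SVP. The computed structure carries a bond order of 0.34 for C1-C8 at the transition state and a bond order of 0.27 for O3-C9. C1-C8 has covered 36% of the way to its product bond order, and O3-C9 has covered 72% of the way to its product bond order. Along the path C1-C8 lags behind O3-C9. The two forming and breaking bonds have made 54% of their change in bond order on average at the transition state. The blind forecast that the transition state would be central holds: the saddle point is central.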